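`CO[C:1]1=[CH:2][CH:5]=[CH:4][C@@H:3]1[SiH3:7]>>CO[C:1]1([SiH3:7])[CH:2]=[CH:5][CH:4]=[CH:3]1`

`Fc1c(F)c(F)c([C:1]2=[CH:2][CH:5]=[CH:4][C@@H:3]2[SiH3:7])c(F)c1F>>Fc1c(F)c(F)c([C:1]2([SiH3:7])[CH:2]=[CH:5][CH:4]=[CH:3]2)c(F)c1F`

The two reactions shown share their class: either one, taken from left to right as drawn, is a [1,5]-sigmatropic shift of a silyl group around a cyclopentadiene ring.

The methoxy member and the pentafluorophenyl member share a ring of five carbon atoms and a silyl group. On the left-hand side of each reaction, the saturated ring carbon is C3, which carries the silyl group and a hydrogen atom, and the double bonds of the ring lie at C1-C2 and C5-C4. On the right-hand side, the saturated ring carbon is C1, which carries the silyl group and the group that varies. The right-hand side has the new bond Si7-C1, and Si7-C3 is lost. Within the ring, C3-C4 rises to a double bond, as does C2-C5, while C1-C2 drops to a single bond, as does C5-C4. The one group changed from member to member stands on C1: a methoxy group, bonded through its oxygen atom, in the methoxy member, and a pentafluorophenyl group, bonded through a carbon atom of its own ring, in the pentafluorophenyl member. On both sides of each reaction, this group therefore sits directly on an atom whose bonds change. On the left-hand side, its ring atom C1 is bonded to C3, the atom that holds Si7 there. On the right-hand side, the group and Si7 stand on the same ring atom.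

Right-hand side less left-hand side, taken between the reactant and the product, each at its lowest located minimum: that is either member's reaction energy; in the solvent model no structure is relaxed again: reactants and products stand as optimised in the gas phase; lower means more negative or less positive, and a lower member is named only where the two differ by more than 1.0 kcal/mol; the four reaction energies are electronic energies, computed at B3LYP-D3(BJ)/def2-SVP.

Taken in the gas phase, the reaction energy is 14.8 kcal/mol in the methoxy member's case and 8.9 kcal/mol in the pentafluorophenyl member's: a difference of 5.9 kcal/mol, and the pentafluorophenyl member lies lower.

The methoxy member's reaction energy in a conductor-like polarizable continuum model of acetonitrile amounts to 14.8 kcal/mol, the pentafluorophenyl member's to 8.9 kcal/mol; the pentafluorophenyl member's reaction energy is the lower of the two, by 5.9 kcal/mol.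

The pentafluorophenyl member's reaction energy less the methoxy member's equals the energy of an exchange on paper, in which the pentafluorophenyl member's reaction runs forwards and the methoxy member's backwards.

As the medium changes, the methoxy member's reaction energy shifts by 0.0 kcal/mol, the pentafluorophenyl member's by 0.0 kcal/mol; the difference is -5.9 kcal/mol both times: unchanged to the tenth.

For this class the count runs over 127 pairs, which draw on 106 reactions: the median shift of a reaction energy is 0.2 kcal/mol in size, the median change of a difference 0.4 kcal/mol; eight in ten differences change by 0.6 kcal/mol or less; 108 pairs can be ranked in the gas phase, and in the conductor-like model of acetonitrile the ranking is unchanged in 104, reversed in none and lost, as too close, in 4; that count includes this pair.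

In the case of one more pair from this class, take the difference in the conductor-like model of acetonitrile to be its value in the gas phase: within 0.6 kcal/mol of that value eight times out of ten; the lower member stays the lower in 104 of 108 pairs that can be ranked; single reaction energies are shifted no more than differences in this class: 0.2 kcal/mol against 0.4 kcal/mol in the median; what is measured is the change of medium, not the error of the continuum model.

In this pair the difference is the same to the tenth at both settings, within the rule's 0.6 kcal/mol; in the gas phase as in the conductor-like model of acetonitrile, the lower reaction energy belongs to the pentafluorophenyl member.

How often such an estimate holds was counted on some computed cases of the class; for further cases it may hold less often.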